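In `[CH2:4]=[CH:6][CH:8]=[O:9].C1CO[CH:2]=[CH:3]C1>>C1CO[C@H:2]2[CH2:4][CH:6]=[CH:8][O:9][C@H:3]2C1` the bonds I have to make are C4-C2 and O9-C3, and no bond breaks outright. As drawn, from left to right, this step is a hetero-Diels-Alder reaction of a heterodiene with an alkene.

Take the heterodiene, `[CH2:4]=[CH:6][CH:8]=[O:9]`, which is acrolein. Its methylene end, C4, is double-bonded to C6, C6 is singly bonded to C8, and C8 is the aldehyde carbon, double-bonded to O9. C6 and C8 carry one hydrogen each, C4 carries two, and the chain has no other substituent.

The alkene, `C1CO[CH:2]=[CH:3]C1`, is a six-membered ring with one oxygen in it. Its double bond is C2-C3, and each of those carbons carries one hydrogen. The ring oxygen sits directly on C2, and a ring methylene group sits directly on C3. Three methylene groups in all run from C3 round to the ring oxygen, so the two alkene carbons differ in what stands next to them.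

Now I push the bonds around as I would for any ring-forming step on my notepad. The methylene end C4 goes onto C2, the carbon bearing the ring oxygen, and that is the new bond C4-C2. The aldehyde oxygen O9 goes onto C3, the carbon bearing the ring methylene, and that is the new bond O9-C3. C4-C6 drops to a single bond. C6-C8 rises to a double bond. C8-O9 drops to a single bond, and C2-C3 drops to a single bond.

The product is `C1CO[C@H:2]2[CH2:4][CH:6]=[CH:8][O:9][C@H:3]2C1`. It has a second six-membered ring, made of C2, C4, C6, C8, O9 and C3, fused to the old ring along C2-C3. C4 is now a methylene group between C2 and C6. O9 sits on C8, at one end of the new double bond. C2 keeps the old ring oxygen and C3 takes on O9, so the two ring oxygens stand on neighbouring carbons. Both C2 and C3 are drawn as stereocentres.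

At the saddle point the reacting atoms form a ring of six atoms, and the shape is exo. How far have the new bonds come there, and where does this step stand among its like?

Energies are electronic, at B3LYP-D3(BJ)/def2-SVP in the gas phase, counted from the complex of the two partners; how far a bond has come means the share made of its change in Wiberg bond order between the path's two ends. The barrier comes to 28.1 kcal/mol, the reaction energy to -22.2 kcal/mol. The saddle point has C4-C2 at 1.97 Å (bond order 0.51) and O9-C3 at 2.17 Å (bond order 0.31). There the two forming bonds have come 42% of their way on the mean; in its class, 165 steps computed alike, the median is 35% and eight of ten lie between 28% and 42%: this step lies at the upper edge of that span. Halved at the median of their reaction energies, -29.0 kcal/mol, these steps show a median of 30% at the saddle points of the more downhill half and of 39% in the other half: in this class the bonds have come less far at the saddle points of the more downhill steps; this step is of the less downhill half. The 87 classes computed alike, cut in three by their median reaction energies: in the most downhill third (-107.9 kcal/mol to -31.5 kcal/mol) the classes' saddle points lie at a median of 27%, in the middle third at 39%, in the third at the uphill end (-9.5 kcal/mol to +39.7 kcal/mol) at 51%; this step's class, at -29.0 kcal/mol, is of the middle third; for related steps textbooks know this direction, the more downhill the earlier the saddle point, as the Hammond postulate. Of every 100 steps of this step's class 63 have the bond in C4-C2's place further along at the saddle point, 0 the one in O9-C3's place, and in 37 the two are level or no call can be made; in this step C4-C2 is the further along.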